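`C[CH:4]=[N+:9]=[N-:3].FC(F)[C:6]#[CH:2]`

Note to self: read the groups before the numbers. Every member starts from the same diazo compound, `C[CH:4]=[N+:9]=[N-:3]`. At that end C4 carries a methyl group and a hydrogen, N9 stands in the middle with the formal plus charge, and N3 is the terminus with the formal minus charge. The other partner is a terminal alkyne: C2 bears a hydrogen, and C6 bears the group that varies. With the difluoromethyl group as the example, that partner is `C#CC(F)F`, and the whole change as drawn is `C[CH:4]=[N+:9]=[N-:3].FC(F)[C:6]#[CH:2]>>C[C@@H:4]1[N:9]=[N:3][CH:2]=[C:6]1C(F)F`.

Two bonds form, C4-C6 and N3-C2. The reacting atoms C4, N9, N3, C2 and C6 make a ring of five atoms at the transition state. In the drawn product C4-N9 drops to a single bond, and C6-C2 has gone from triple to double. The varied group sits directly on C6, one of the two alkyne carbons that take a new bond, and C2 keeps its hydrogen in every member.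

Sorting by the atom joined to C6 gives three lots. In the first lot that atom is a saturated carbon with one hydrogen and two heteroatoms: two fluorines in the difluoromethyl member, two oxygens in the dimethoxymethyl and 1,3-dioxolan-2-yl members. The oxygens carry separate methyl groups in the dimethoxymethyl member and share a two-carbon bridge in the 1,3-dioxolan-2-yl member. In the second lot the atom is a methylene carbon: the isobutyl member continues into a branched carbon chain, the cyanomethyl member into a cyano group. In the third lot it is a carbon of a five-membered ring. In the 2-furyl member that carbon is bonded to the ring oxygen, in the 3-furyl member it is one ring carbon away from the oxygen, and in the oxazol-2-yl member it stands between the ring oxygen and the ring nitrogen.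

What would one guess from these drawings? The forecaster pictured the diazo partner as carrying the high-lying filled orbital. The forecaster reasoned that the barrier would fall as the alkyne became electron-poor or as conjugation lowered its empty orbital. A donating or saturated group near C6 should raise it. The forecaster expected that the oxazol-2-yl group would give the lowest barrier, by conjugation and by the pull of its ring nitrogen. Difluoromethyl should come next, withdrawing through the sigma framework. Then should come the 2-furyl group, conjugating directly through its alpha carbon. The cyanomethyl group should follow, withdrawing through one saturated carbon. The 3-furyl group should come after that, conjugating less well than its isomer. The two acetal groups would stand behind these, mildly withdrawing and unconjugated. The forecaster expected that the compact 1,3-dioxolan-2-yl group would be easier than the dimethoxymethyl group. The methoxy arms should hinder the approach of C4. The isobutyl group should have the highest barrier of all, as a plain donating chain with no activation.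

Now to the calculation. The level is ωB97M-V/def2-TZVP//B3LYP-D3(BJ)/def2-SVP in the gas phase, the energies are given in electronic energy and a barrier is counted from the complex of the two partners, unless something else is named. The blind forecast that the barriers would rise in the order the oxazol-2-yl member, the difluoromethyl member, the 2-furyl member, the cyanomethyl member, the 3-furyl member, the 1,3-dioxolan-2-yl member, the dimethoxymethyl member and the isobutyl member does not hold: in rising order of the barrier in electronic energy above the complex of the two partners at ωB97M-V/def2-TZVP//B3LYP-D3(BJ)/def2-SVP in the gas phase: the oxazol-2-yl member, 12.7 kcal/mol, and the difluoromethyl member, 13.3 kcal/mol, about the same; the 1,3-dioxolan-2-yl member, 15.3 kcal/mol, and the dimethoxymethyl member, 15.4 kcal/mol, and the 2-furyl member, 15.8 kcal/mol, and the cyanomethyl member, 16.2 kcal/mol, about the same; the 3-furyl member, 18.6 kcal/mol, and the isobutyl member, 18.7 kcal/mol, about the same. The series spans a range of 6.0 kcal/mol between the lowest and the highest value of the barrier in electronic energy above the complex of the two partners at ωB97M-V/def2-TZVP//B3LYP-D3(BJ)/def2-SVP in the gas phase in the series. Beside it comes a range of 5.3 kcal/mol between the lowest and the highest value of the barrier in electronic energy above the complex of the two partners at B3LYP-D3(BJ)/def2-SVP in the gas phase in the series.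

What do the forming bonds look like at the saddle point? The optimised difluoromethyl structure has lengths of 2.28 Å for C4-C6 and 2.34 Å for N3-C2 at the transition state of the difluoromethyl member. The 2-furyl structure has lengths of 2.30 Å for C4-C6 and 2.30 Å for N3-C2 at the transition state of the 2-furyl member, and the isobutyl structure has lengths of 2.27 Å for C4-C6 and 2.31 Å for N3-C2 at the transition state of the isobutyl member. For the 3-furyl group the calculation has lengths of 2.29 Å for C4-C6 and 2.27 Å for N3-C2 at the transition state of the 3-furyl member.

Distances are one thing; how far each new bond has come is another. By bond order is meant the Wiberg bond order in the IAO basis, at B3LYP-D3(BJ)/def2-SVP. The transition state is early in all eight members. Take one member: C4-C6 stands at 27% of its change in bond order at the transition state of the difluoromethyl member, and N3-C2 stands at 22% of its change in bond order. C4-C6 and N3-C2 are about equally far along at the transition state of the difluoromethyl member. Another for these notes: C4-C6 stands at 28% of its change in bond order at the transition state of the 3-furyl member, and N3-C2 stands at 24% of its change in bond order. One more: C4-C6 stands at 27% of its change in bond order at the transition state of the oxazol-2-yl member, and N3-C2 stands at 21% of its change in bond order.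

Now the other end of the path, lot by lot. For the carbon with two fluorines on it there is a reaction energy for the difluoromethyl member of -59.0 kcal/mol in electronic energy between the minima at the two ends of the path at ωB97M-V/def2-TZVP//B3LYP-D3(BJ)/def2-SVP in the gas phase. The two groups with oxygens come with a reaction energy for the dimethoxymethyl member of -57.5 kcal/mol in electronic energy between the minima at the two ends of the path at ωB97M-V/def2-TZVP//B3LYP-D3(BJ)/def2-SVP in the gas phase and a reaction energy for the 1,3-dioxolan-2-yl member of -57.8 kcal/mol in electronic energy between the minima at the two ends of the path at ωB97M-V/def2-TZVP//B3LYP-D3(BJ)/def2-SVP in the gas phase. The methylene-linked lot has a reaction energy for the isobutyl member of -54.7 kcal/mol in electronic energy between the minima at the two ends of the path at ωB97M-V/def2-TZVP//B3LYP-D3(BJ)/def2-SVP in the gas phase and a reaction energy for the cyanomethyl member of -56.2 kcal/mol in electronic energy between the minima at the two ends of the path at ωB97M-V/def2-TZVP//B3LYP-D3(BJ)/def2-SVP in the gas phase. The two furyl rings give a reaction energy for the 2-furyl member of -57.1 kcal/mol in electronic energy between the minima at the two ends of the path at ωB97M-V/def2-TZVP//B3LYP-D3(BJ)/def2-SVP in the gas phase and a reaction energy for the 3-furyl member of -54.8 kcal/mol in electronic energy between the minima at the two ends of the path at ωB97M-V/def2-TZVP//B3LYP-D3(BJ)/def2-SVP in the gas phase. The remaining ring comes with a reaction energy for the oxazol-2-yl member of -60.3 kcal/mol in electronic energy between the minima at the two ends of the path at ωB97M-V/def2-TZVP//B3LYP-D3(BJ)/def2-SVP in the gas phase.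

Does the reaction energy go along with the barrier here?

Among the eight members, in every pair that differs in both, the lower barrier in electronic energy above the complex of the two partners at ωB97M-V/def2-TZVP//B3LYP-D3(BJ)/def2-SVP in the gas phase goes with the lower reaction energy between the minima at the two ends of the path.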